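Student: How close does the carbene carbon stand to the aldehyde carbon at the saddle point, and what does reaching that point cost?

Tutor: Let us take the structures as drawn: `CC1=CC[C@@H]([C@]2(C)Cc3c(O)cc([CH:6]=[O:7])cc3O2)CC1.CC1=C(C)N(C)[C:2]S1.CO>>CC1=CC[C@@H]([C@]2(C)Cc3c(O)cc([C@@H:6]([O-:7])[c:2]4sc(C)c(C)[n+]4C)cc3O2)CC1.CO`

As drawn, the step is an addition of an N-heterocyclic carbene to an aldehyde, with methanol beside the oxygen.

Now read the atoms. C6 is the aldehyde carbon: it bears one hydrogen and a double bond to O7. The aldehyde group stands on a benzene ring that also carries a hydroxyl group and a ring oxygen. C2 is the carbene carbon, bonded to a sulfur and a nitrogen. The thiazolylidene ring has five atoms, and its nitrogen and its two remaining carbons each carry a methyl group. Methanol appears on both sides of the reaction as drawn.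

Between the two sides, C6-C2 forms and C6-O7 drops to a single bond. In the product, O7 bears a formal negative charge and the ring nitrogen a formal positive one.

This leaves three questions. How far apart are C6 and C2 in the transition structure? How much bond order do the two changing bonds have there? And what is the barrier?

For the bonds, the Wiberg bond orders come from GFN2-xTB. The transition state shows a C6-C2 separation of 2.07 Å at the saddle, with a C6-C2 bond order of 0.37. The carbonyl bond in that same structure has a C6-O7 bond order of 1.57. For comparison, the new bond in the product shows C6-C2 at 1.53 Å at the path's end.

Now for the cost. For the energies, values are gas-phase electronic energy, measured from the minimum on the reactant side; in that minimum the molecules form a single complex. The energies and geometries were taken from OrbMol v2, a neural network potential. The potential imitates ωB97M-V/def2-TZVPD. A small network taught on like steps at the potential's target DFT level adjusted the electronic energies and left the geometries unchanged. The calculation gives this addition an activation barrier of 4.9 kcal/mol. And where does the step finish? The computed profile closes with an energy change of -6.3 kcal/mol from one end of the path to the other, with the products together as one complex. One arrangement and conformer of the partners was followed, and a lower one is not ruled out. The drawing leaves out a hydrogen bond from a hydroxyl hydrogen of the methanol to O7, present at all three points.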